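Bonds to make and break, read off `CO/[C:3](=[N:4]\C)[N-:6][N+:5]#[C:8]c1ccccc1>>CO[c:3]1[n:4](C)[c:8](-c2ccccc2)[n:5][n:6]1`: one to make, C8-N4, and the breaking side of the list stays empty.

As drawn, from left to right, this step is a ring closure of an N-imidoyl nitrile imine to a 4H-1,2,4-triazole.

Notes for later. The left side is a single chain with charges on it. C3 carries a methoxy group, is double-bonded to N4 and single-bonded to N6. N4 carries a methyl group. N6 holds the formal minus charge and is bonded to N5, which holds the formal plus charge. N5 is triple-bonded to C8, and C8 carries a phenyl group. The new bond joins N4, the imine nitrogen, to C8, the carbon at the far end of the nitrile imine part.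

The right side is a neutral molecule built on a five-membered ring of three nitrogens and two carbons. N5 and N6 bear no formal charge there. N4 has three partners: its methyl group, C3 and C8. The methyl group on N4 and the phenyl group on C8 stand on neighbouring ring atoms. C3-N4 drops to a single bond and N6-C3 rises to a double bond. C8-N5, drawn triple on the left, is drawn double on the right.

Both levels are run on one set of geometries, from B3LYP-D3(BJ)/def2-SVP; electronic energies in the gas phase are used throughout; reaction energies are differences between the reactant and the product, each at its lowest located minimum.

For this step the calculation gives a reaction energy of -54.4 kcal/mol at M06-2X/def2-TZVP and of -58.2 kcal/mol at ωB97M-V/def2-TZVP: the reaction energy shifts by -3.8 kcal/mol.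

Within the class, over 65 counted steps, shifts run from -4.2 kcal/mol to -3.1 kcal/mol in eight cases of ten, with a median of -3.8 kcal/mol; this step, one of those counted, lies inside that span.

For a further step of this class, its reaction energy at M06-2X/def2-TZVP less 3.8 kcal/mol stands for the one at ωB97M-V/def2-TZVP, give or take 0.7 kcal/mol, as far as that span reaches from the median; the margin is on the shift between the two levels alone, not on how accurate either level is.

On this step -54.4 kcal/mol less 3.8 kcal/mol gives -58.2 kcal/mol, which is the value computed at ωB97M-V/def2-TZVP to the tenth; without the median shift the two values lie 3.8 kcal/mol apart.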